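Picture yourself in the forecaster's seat. What did it have in front of it? The drawn structures, the list of bonds that change, and the question. What did it lack? Every number of the calculation. Let us look at what it saw.

The reactant is `[H]/N=[C:5](/[NH2:4])[N:8](C)[C:9](=C)N`. C5 carries an imino nitrogen, the amino group N4 and the nitrogen N8. N8 bears a methyl group and is joined to C9. C9 in turn carries a methylene end and an amino group of its own. The products are `C[N:8]=[C:5]=N` and `C=[C:9](N)[NH2:4]`. Read the two sides against each other and you have the bookkeeping. C9-N4 forms. N8-C9 breaks. C5-N4 breaks. N8-C5, drawn single in the reactant, rises to a double bond in the cumulene. The amino group N4 therefore moves from C5 to C9, and the molecule comes apart into two fragments. The reacting atoms C5, N4, C9 and N8 form a ring of four atoms at the transition state.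

How did the forecaster argue from there? The forecaster pictured a single motion in which N4 leaves C5 and attaches to C9 while the link from N8 to C9 opens. It reasoned that so small a cyclic array would give poor orbital overlap, so the barrier should be high. It thought that the lone pair on the migrating nitrogen could ease the shift to some degree. The forecaster judged both sides of the equation to be well stabilised, so it expected a transition state roughly midway along the path. The forecaster concluded that the amino group should be about halfway through its transfer there. It expected C5-N4 to be stretched well past an ordinary single bond, and it expected N8-C9 to be elongated in a like manner. Those were its commitments: a barrier, two lengths, and a place on the path.

Now to the optimised structures, and geometry comes before energy. Take the bond from N8 to C9. In the calculation it starts with an N8-C9 distance of 1.42 Å at the reactant end of the path and arrives at an N8-C9 distance of 1.75 Å at the transition state. On this bond, the forecast of 1.85 Å for N8-C9 was 0.10 Å too long, which counts as a hit.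

What about the bond that the amino group has to give up? The optimised geometries show a C5-N4 distance of 1.37 Å at the reactant end of the path, followed by a C5-N4 distance of 1.49 Å at the transition state. The forecast of 1.95 Å for C5-N4 was 0.46 Å too long.

The new bond belongs in the picture as well, and the saddle point has a C9-N4 distance of 1.67 Å. Which motion carries the system over the top? The frequency analysis finds a single imaginary frequency of 451i cm-1. Within that mode, C9-N4 makes up 50% of the stretching of the three forming and breaking bonds in the imaginary mode, and N8-C9 makes up 47% of the stretching of the three forming and breaking bonds in the imaginary mode. For the remaining bond, C5-N4 makes up 4% of the stretching of the three forming and breaking bonds in the imaginary mode.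

Lengths tell you where the atoms are. How far has the bonding itself changed? A word on conventions is needed here: the bond orders are of Wiberg's kind, in the IAO basis and the charges are IAO charges. By that count, C9-N4 has made 60% of its change in bond order at the transition state, and N8-C9 has made 48% of its change in bond order. For the bond to C5, C5-N4 has made 26% of its change in bond order. As for the sequence, along the path C9-N4 changes before C5-N4, and along the path C5-N4 lags behind N8-C9. Over all of them, the three forming and breaking bonds have made 45% of their change in bond order on average at the transition state. Where does that place the saddle point on the path? The blind forecast that the transition state would be central holds: the transition state is central.

That leaves the height of the climb. You need the convention for energies at this point: barriers are counted from the minimum at the reactant end of the path; unless something else is named they are given in electronic energy, in the gas phase, at B3LYP-D3(BJ)/def2-SVP. Computed in this way, the step has a 65.3 kcal/mol barrier in electronic energy above the minimum at the reactant end of the path at B3LYP-D3(BJ)/def2-SVP in the gas phase. And how does this compare with the figure written down in advance? The blind forecast of 46.0 kcal/mol for the barrier in electronic energy above the minimum at the reactant end of the path at B3LYP-D3(BJ)/def2-SVP in the gas phase was 19.3 kcal/mol too low.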